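`N#C/[CH:7]=[CH:8]/[CH:4]=[CH2:2].C/[CH:6]=[CH:1]/[N+](=O)[O-]`

Start with what is drawn. The diene `[CH2:2]=[CH:4]/[CH:8]=[CH:7]/C#N` is the same in both reactions and carries a cyano group on C7, one of its two bonding ends; the other end, C2, is a plain methylene. The partner alkene has a methyl group on C6 and the varied group on C1: a nitro group in `C/[CH:6]=[CH:1]/[N+](=O)[O-]`, a cyano group in `C/[CH:6]=[CH:1]/C#N`. The change therefore sits directly on an atom that gains a bond. In each case C2-C6 forms and C7-C1 forms, which closes a cyclohexene, here written out for the nitro member: `N#C/[CH:7]=[CH:8]/[CH:4]=[CH2:2].C/[CH:6]=[CH:1]/[N+](=O)[O-]>>C[C@@H:6]1[CH2:2][CH:4]=[CH:8][C@@H:7](C#N)[C@H:1]1[N+](=O)[O-]`. The reacting atoms make a ring of six atoms at the transition state, endo in both members.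

The forecaster reasoned that the nitro group pulls charge out of the alkene more strongly than a cyano group does. It reasoned that this pull should steady negative character on C1 at the transition state. The forecaster thought that repulsion between the nitro group and the cyano group on C7 might take back part of the advantage. It expected the nitro member to have the lower barrier, with a gap of a few units between the two.

For the energies, what follows is electronic energy at ωB97M-V/def2-TZVP on geometries from B3LYP-D3(BJ)/def2-SVP in the gas phase wherever nothing else is named, with each barrier counted from the separated molecules. On which member comes out where: the blind forecast that the nitro member would have the lower barrier holds: the barrier in electronic energy above the separated molecules at ωB97M-V/def2-TZVP//B3LYP-D3(BJ)/def2-SVP in the gas phase for the cyano member, 22.9 kcal/mol, is higher than that for the nitro member, 20.1 kcal/mol. Going from one member to the other, the barrier in electronic energy above the separated molecules at ωB97M-V/def2-TZVP//B3LYP-D3(BJ)/def2-SVP in the gas phase of the cyano member lies 2.8 kcal/mol above that of the nitro member. The blind forecast of 3.0 kcal/mol for the gap by which the nitro member would lie below the other, both barriers taken in electronic energy above the separated molecules at ωB97M-V/def2-TZVP//B3LYP-D3(BJ)/def2-SVP in the gas phase, came out 0.2 kcal/mol too large, which counts as a hit.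

Now the two transition states, bond by bond. The group stands on C1, and the bond to ask about is C7-C1, set against its partner C2-C6. In the optimised structure, C7-C1 at the transition state of the nitro member, 2.42 Å, is longer than C2-C6, 2.07 Å. For the other dienophile, C2-C6 at the transition state of the cyano member, 2.10 Å, is shorter than C7-C1, 2.39 Å. As for position along the path, the transition state is early in both members.

Next the charges; charges are IAO charges and bond orders are Wiberg bond orders in the IAO basis, at B3LYP-D3(BJ)/def2-SVP. Across the pair, the two members are about the same in the C2-C6 distance, the C7-C1 distance, the charge on C2, the charge on C7 and the charge on C6, all at the transition state. The atom that bears the varied group stands apart: the charge on C1 at the transition state of the nitro member, -0.10 e, is more positive than that at the transition state of the cyano member, -0.18 e.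

Where does each step end? The calculation finds that the reaction energy in electronic energy between the separate, relaxed molecules of the two sides at ωB97M-V/def2-TZVP//B3LYP-D3(BJ)/def2-SVP in the gas phase for the cyano member, -40.1 kcal/mol, is higher than that for the nitro member, -41.3 kcal/mol.

A last look goes to the level at which the geometries themselves were obtained, where the barrier in electronic energy above the separated molecules at B3LYP-D3(BJ)/def2-SVP in the gas phase for the cyano member, 16.8 kcal/mol, is higher than that for the nitro member, 12.9 kcal/mol.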